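What does `C=[C:2]=[C:8](C)C[NH:1][C:5](C)=O>>C=[C:2]([C:5](C)=O)[C:8]1(C)C[NH:1]1` do to its bonds, how high is the barrier, and what does the transition state look like?

Seeing only these structures, the forecaster thought of an acyl shift tied to a ring closure. Let us read the drawing the same way, one side at a time, because everything that comes later rests on it.

On the left, C5 is a carbonyl carbon that also bears a methyl group, and it is bonded to N1. N1 carries one hydrogen and is joined through a methylene to C8. C8 bears a methyl group and forms one end of the allene. C2 is the central carbon of that allene, double-bonded to C8 on one side and to a terminal methylene on the other.

On the right, C5 is bonded to C2, and the carbonyl group is intact. N1 is now bonded to C8, so a three-membered ring of N1, C8 and the methylene has closed. The terminal double bond at C2 is still there. So N1-C5 breaks, C5-C2 forms, N1-C8 forms, and C8-C2 drops to a single bond.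

Now think along with the forecaster, who had nothing more than this to work from. The forecaster pictured all of it running through a four-centre arrangement of N1, C8, C2 and C5. The forecaster reasoned that the nitrogen would have to give up its amide conjugation. It reasoned that the allene would have to lose a cumulated double bond and that a three-membered ring would have to be built in the same motion. The forecaster thought the methyl on C8 would help only a little. It thought the carbonyl oxygen on C5 could take up the density pushed out of N1 and soften the shift somewhat. The forecaster concluded that the whole combination should still make this a demanding step.

The next question was where the transition state should lie on the path. The forecaster reasoned that the step should be uphill because the product would have lost its amide conjugation and gained the new ring. It reasoned that the transition state should therefore resemble the product more than the reactant. The forecaster expected a late transition state, with N1-C5 strongly stretched and N1-C8 already fairly well formed.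

Now for what the calculation has to say, and we will take the energy at the start. Before any energy, one convention: unless something else is named, an energy here is an electronic energy at M06-2X/def2-TZVP on geometries from B3LYP-D3(BJ)/def2-SVP in the gas phase, and a barrier is counted from the minimum at the reactant end of the path. For this step the calculation gives a 76.2 kcal/mol barrier in electronic energy above the minimum at the reactant end of the path at M06-2X/def2-TZVP//B3LYP-D3(BJ)/def2-SVP in the gas phase. The blind forecast of 42.0 kcal/mol for the barrier in electronic energy above the minimum at the reactant end of the path at M06-2X/def2-TZVP//B3LYP-D3(BJ)/def2-SVP in the gas phase came out 34.2 kcal/mol too low.

Next, the shape of the route: the path runs in one stage. So there is one saddle point to look at, and we can go through its geometry bond by bond.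

Take the bond that is leaving. The path opens with an N1-C5 distance of 1.38 Å at the reactant end of the path, and the optimised saddle point has an N1-C5 distance of 1.76 Å at the transition state. The forecast of 1.95 Å for N1-C5 came out 0.19 Å too long.

Turn now to the ring closure. The path ends with an N1-C8 distance of 1.47 Å at the product end of the path, and the saddle point has an N1-C8 distance of 2.12 Å at the transition state. The forecast of 2.05 Å for N1-C8 came out 0.07 Å too short, which counts as a hit.

The new carbon-carbon bond remains, and here the saddle point shows a C5-C2 distance of 1.58 Å, to be set beside a C5-C2 distance of 1.53 Å at the product end of the path.

Lengths alone leave open how far each bond has come, so we need a second measure. For that, bond orders are Wiberg bond orders in the IAO basis and charges are IAO charges, at B3LYP-D3(BJ)/def2-SVP. On this measure the saddle point carries C5-C2 with a bond order of 0.84 at the transition state, N1-C8 with a bond order of 0.33 and N1-C5 with a bond order of 0.59. The old allene link shows C8-C2 with a bond order of 1.22.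

Counted as progress, C5-C2 has covered 86% of the way to its product bond order. For the ring closure, N1-C8 has covered 34% of the way to its product bond order, and for the departing bond, N1-C5 has covered 50% of the way to its product bond order. As for the sequence, along the path N1-C8 lags behind C5-C2, and along the path N1-C5 lags behind C5-C2.

Two atoms are worth a look for their charges. The calculation has C8 with a charge of -0.04 e at the reactant end of the path and C8 with a charge of 0.15 e at the transition state. For the nitrogen it has N1 with a charge of -0.34 e at the reactant end of the path and N1 with a charge of -0.40 e at the transition state.

That leaves the overall look of the saddle point. It has a synchronicity of 0.74 at the transition state, and the three forming and breaking bonds have made 57% of their change in bond order on average at the transition state. The blind forecast that the transition state would be late does not hold: the transition state is central.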